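Start from the drawing, `COc1ccccc1C[C:7]#[CH:5].C[S:6][OH:3]>>COc1ccccc1C/[CH:7]=[CH:5]/[S@@:6](C)=[O:3]`, and read off what sits at the reacting atoms: a methylene group on C7, a hydrogen on C5, a methyl group on S6, and H3 on O3. As drawn, from left to right, this step is a syn addition of a sulfenic acid to an alkyne over five centres, giving the vinyl sulfoxide. What do you have on the left? The molecule `[CH:5]#[C:7]Cc1ccccc1OC` is a benzene ring with a methoxy group, and on the neighbouring ring carbon stands the methylene group that links the ring to the alkyne, with C5 as its terminal carbon. Its partner `C[S:6][OH:3]` is the sulfenic acid, a chain of methyl group, sulfur, oxygen and hydrogen. And on the right? You find one molecule, `COc1ccccc1C/[CH:7]=[CH:5]/[S@@:6](C)=[O:3]`, the vinyl sulfoxide. Which bonds are new? You can point to C7-H3 and C5-S6. Which bond is gone? That is O3-H3: H3 passes from O3 to C7. You see C7-C5 drawn as a triple bond on the left and as a double bond on the right. The sulfur-oxygen bond is drawn single on the left and double on the right. The drawing places S6 and the methylene group on opposite sides of the new double bond.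

Each reaction energy is taken between the separate, relaxed molecules of the two sides; the energies are electronic, in the gas phase; one set of geometries, optimised at B3LYP-D3(BJ)/def2-SVP, serves both levels. From B3LYP-D3(BJ)/def2-SVP to ωB97M-V/def2-TZVP this step's reaction energy goes from -27.7 kcal/mol to -32.7 kcal/mol; that is a shift of -5.0 kcal/mol. For this class (289 counted steps), the median shift is -4.4 kcal/mol and eight of ten fall between -5.1 kcal/mol and -2.8 kcal/mol; among those counted, this step lies inside that span. As to a further step of the class, the class's rule gives its reaction energy at ωB97M-V/def2-TZVP as the one at B3LYP-D3(BJ)/def2-SVP less 4.4 kcal/mol, with a margin of 1.6 kcal/mol, as far as that span reaches from the median; the margin is on the shift between the two levels alone, not on how accurate either level is. Applied to this step, the rule turns -27.7 kcal/mol into -32.1 kcal/mol (less 4.4 kcal/mol), where ωB97M-V/def2-TZVP gives -32.7 kcal/mol, a gap of 0.6 kcal/mol, inside the margin.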